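What sits on the reacting atoms of `[CH:6]#[N+:9][NH-:4].C[C:2](C)=[CH:5]C1CCCC1>>C[C:2]1(C)[CH:6]=[N:9][NH:4][C@@H:5]1C1CCCC1`? C2 carries two methyl groups, and C5 carries a hydrogen and a cyclopentyl ring. C6 bears one hydrogen, and N4 bears one hydrogen and the formal negative charge, with the formal positive charge on N9 between them.

As drawn, from left to right, this step is a 1,3-dipolar cycloaddition of a nitrile imine to an alkene.

The drawn product settles what has to change: C6-C2 forms, N4-C5 forms, C6-N9 drops from a triple to a double bond, and C2-C5 drops to a single bond. The product is a ring of five atoms, C2, C6, N9, N4 and C5.

What could be foreseen from this alone? The forecaster reasoned that the carbon end of the dipole would be its nucleophilic end. It reasoned that C2 would be the electron-poor end of the alkene. The forecaster judged this orientation to be the less natural one. It expected the two methyl groups on C2 to push the transition state up. It expected a barrier above that of a well-matched pairing. The forecaster reasoned that a high-energy dipole with separated charges would become a neutral ring. It expected the step to release energy. It also expected the new quaternary carbon to eat into that gain.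

A barrier means nothing until its terms are fixed. The setting, unless another is named: electronic energy, ωB97M-V/def2-TZVP//B3LYP-D3(BJ)/def2-SVP, the gas phase, with a barrier measured from the separated molecules. How high is it, then? The calculation finds a barrier of 10.9 kcal/mol at ωB97M-V/def2-TZVP//B3LYP-D3(BJ)/def2-SVP in the gas phase, in electronic energy, above the separated molecules. On the height of the climb, the blind forecast of 15.5 kcal/mol for the barrier in electronic energy above the separated molecules at ωB97M-V/def2-TZVP//B3LYP-D3(BJ)/def2-SVP in the gas phase lies 4.6 kcal/mol over the calculated value.

But which energy is meant? With zero-point energy the saddle point stands at a barrier of 12.2 kcal/mol at ωB97M-V/def2-TZVP//B3LYP-D3(BJ)/def2-SVP in the gas phase, in electronic energy with zero-point energy, above the separated molecules. The enthalpy of activation is the heat content of the saddle point minus that of the separated molecules, each with its vibrational and thermal terms. Here the calculation arrives at a barrier of 11.5 kcal/mol at ωB97M-V/def2-TZVP//B3LYP-D3(BJ)/def2-SVP in the gas phase, in enthalpy, above the separated molecules. Free energy comes next, and it brings a barrier of 24.9 kcal/mol at ωB97M-V/def2-TZVP//B3LYP-D3(BJ)/def2-SVP in the gas phase, in free energy (harmonic, 1 atm), above the separated molecules. How much hangs on the low modes? Their treatment yields a barrier of 24.8 kcal/mol at ωB97M-V/def2-TZVP//B3LYP-D3(BJ)/def2-SVP in the gas phase, in free energy (low modes after Grimme, 1 atm), above the separated molecules. The standard state remains to be checked, and here stand a barrier of 23.0 kcal/mol at ωB97M-V/def2-TZVP//B3LYP-D3(BJ)/def2-SVP in the gas phase, in free energy (harmonic, 1 M), above the separated molecules and a barrier of 22.9 kcal/mol at ωB97M-V/def2-TZVP//B3LYP-D3(BJ)/def2-SVP in the gas phase, in free energy (low modes after Grimme, 1 M), above the separated molecules.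

Does the electronic number survive a change of method? Keeping the structures of the saddle point and of the minima on both sides as B3LYP-D3(BJ)/def2-SVP gave them, the barrier in electronic energy above the separated molecules in the gas phase is 7.4 kcal/mol at B3LYP-D3(BJ)/def2-SVP, 9.6 kcal/mol at M06-2X/6-311+G(d,p), 9.6 kcal/mol at PBE0-D3(BJ)/def2-TZVP, 13.0 kcal/mol at ωB97X-D/def2-TZVP and 10.9 kcal/mol at ωB97M-V/def2-TZVP. How far does each stand from the method that supplied the geometries? With B3LYP-D3(BJ)/def2-SVP as the reference, M06-2X/6-311+G(d,p)//B3LYP-D3(BJ)/def2-SVP gives a barrier, counted from the separated molecules, that is 2.2 kcal/mol higher, in electronic energy in the gas phase, and with B3LYP-D3(BJ)/def2-SVP as the reference, PBE0-D3(BJ)/def2-TZVP//B3LYP-D3(BJ)/def2-SVP gives a barrier, counted from the separated molecules, that is 2.2 kcal/mol higher, in electronic energy in the gas phase. One comparison completes the set: with B3LYP-D3(BJ)/def2-SVP as the reference, ωB97X-D/def2-TZVP//B3LYP-D3(BJ)/def2-SVP gives a barrier, counted from the separated molecules, that is 5.6 kcal/mol higher, in electronic energy in the gas phase.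

What of a surrounding medium? The barrier, counted from the separated molecules, rises by 3.0 kcal/mol on the way from the gas phase into a conductor-like polarizable continuum model of acetonitrile, at B3LYP-D3(BJ)/def2-SVP, in electronic energy, and the barrier, counted from the separated molecules, rises by 2.2 kcal/mol on the way from the gas phase into the SMD (solvation model based on density) continuum model of acetonitrile, at B3LYP-D3(BJ)/def2-SVP, in electronic energy. The other solvent brings its own pair: the barrier, counted from the separated molecules, rises by 1.7 kcal/mol on the way from the gas phase into a conductor-like polarizable continuum model of toluene, at B3LYP-D3(BJ)/def2-SVP, in electronic energy, and the barrier, counted from the separated molecules, rises by 1.1 kcal/mol on the way from the gas phase into the SMD (solvation model based on density) continuum model of toluene, at B3LYP-D3(BJ)/def2-SVP, in electronic energy.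

Where does the step lead? The calculation reports a reaction energy of -68.1 kcal/mol at ωB97M-V/def2-TZVP//B3LYP-D3(BJ)/def2-SVP in the gas phase, in electronic energy, between the separate, relaxed molecules of the two sides. The blind forecast of -47.0 kcal/mol for the reaction energy in electronic energy between the separate, relaxed molecules of the two sides at ωB97M-V/def2-TZVP//B3LYP-D3(BJ)/def2-SVP in the gas phase lies 21.1 kcal/mol over the calculated value. The path shows a reaction energy of -63.1 kcal/mol at ωB97M-V/def2-TZVP//B3LYP-D3(BJ)/def2-SVP in the gas phase, in electronic energy, between the minima at the two ends of the path. The geometry's own method has a reaction energy of -54.7 kcal/mol at B3LYP-D3(BJ)/def2-SVP in the gas phase, in electronic energy, between the minima at the two ends of the path.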